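`c1c(-c2n[c:2]([C:6](=[O:4])[N:7]([CH2:1][c:5]3ccccc3)[CH3:3])nc3c2cccc3)cccc1`
`C1C(F)(F)C[CH:8]1[N:13]([CH3:11])[C:10](=[O:9])[c:12]1nsc2cc(ccc21)Nc1n[nH]c2c1nccc2`

The part that moves is the amide carbon-nitrogen bond, C6-N7 in `c1c(-c2n[c:2]([C:6](=[O:4])[N:7]([CH2:1][c:5]3ccccc3)[CH3:3])nc3c2cccc3)cccc1`, case A, and C10-N13 in `C1C(F)(F)C[CH:8]1[N:13]([CH3:11])[C:10](=[O:9])[c:12]1nsc2cc(ccc21)Nc1n[nH]c2c1nccc2`, case B. Each shows a rotation about the carbon-nitrogen bond in a tertiary amide. The drawings are alike at this bond: each carbonyl carbon carries an oxygen and an aromatic ring carbon, and each nitrogen has three carbon neighbours and no hydrogen, one of them a methyl group. The origin of the structures and energies is OrbMol v2 (a neural network potential). The drawings differ at both ends of the bond. In case A, C6 is attached to C2, a quinazoline carbon flanked by ring nitrogens, and N7 holds the benzyl group through its methylene carbon C1. In case B, C10 is attached to C12 of a benzisothiazole, whose neighbours are a ring nitrogen and a ring-fusion carbon, and N13 holds a difluorocyclobutyl ring through its ring carbon C8. The quinazoline also bears a phenyl ring, and the benzisothiazole bears, through an amino link, a fused pyrazole and pyridine system; both lie away from the moving bond.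

The answer takes the geometry first, beginning with case A. At the outset C3 of case A stands on the side of O4, and at the finish C1 does. C6-N7 of case A is 1.36 Å at the outset, 1.43 Å at the top and 1.35 Å at the finish. A turn about C1-C5 of case A comes with the motion, and the group joined through C6-C2 of case A turns as well. Case B comes next. C11 and C8 of case B trade places: C11 is on the side of O9 at the outset, C8 at the finish. C10-N13 of case B reads 1.43 Å at the top, against 1.36 Å at the outset and 1.35 Å at the finish. C10-C12 of case B turns as well on the way, and the group joined through N13-C8 of case B turns as well.

The energies follow. The scale is gas-phase electronic energy, from the first minimum. The calculation returns a 20.1 kcal/mol barrier for case A and a barrier of 15.1 kcal/mol for case B. Each barrier comes from one starting conformer only. The end minus the start of case A is 0.2 kcal/mol, too little to call one the lower. End minus start of case B is 0.4 kcal/mol, too little to call one the lower. OrbMol v2 was fitted to ωB97M-V/def2-TZVPD. Now set the two barriers side by side. From case B to case A the barrier goes up by 5.0 kcal/mol. Case A carries the benzyl group and the quinazoline, case B the cyclobutyl ring and the benzisothiazole. These are different molecules, so a gap in barrier need not come from the axis alone. The route deserves a word as well. Each molecule has a single located saddle point here, and others may exist.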